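In `FC(F)(F)[C:2]#[N+:4][O-:6].CO[C:1]1=[CH:3]CCCC1=O>>CO[C@@:1]12C(=O)CCC[C@@H:3]1[O:6][N:4]=[C:2]2C(F)(F)F` two bonds have to be made, C2-C1 and O6-C3. C2 carries the trifluoromethyl group and is triply bonded to N4; N4 bears the formal positive charge and O6, attached to it, the formal negative charge. In the partner `CO[C:1]1=[CH:3]CCCC1=O`, C1 and C3 are the two ends of the ring double bond. C1 bears the methoxy group and stands next to the ketone carbon of a six-membered ring, and C3 bears one hydrogen. C1-C3 drops to a single bond, and C2-N4 is drawn as a double bond in the product `CO[C@@:1]12C(=O)CCC[C@@H:3]1[O:6][N:4]=[C:2]2C(F)(F)F`. C1 and C3 become the atoms shared by both rings of that product.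

The step drawn here, read from left to right, is a 1,3-dipolar cycloaddition of a nitrile oxide to an alkene.

At the saddle point the reacting atoms C1, C2, N4, O6 and C3 form a ring of five atoms. That saddle point and the minima on both sides were optimised at B3LYP-D3(BJ)/def2-SVP in the gas phase; every other level in this discussion is a single point on those geometries. How high is the barrier at the geometry's own level? What do two other levels make of this same saddle point, and of the energy between the two sides? The discussion concerns this one saddle point and passes no verdict among the levels. Here the level is B3LYP-D3(BJ)/def2-SVP in the gas phase, energies are told in electronic energy and a barrier is measured from the separated molecules, save where something else is named.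

One of the two other levels differs from the geometry's own in the basis set alone. With B3LYP-D3(BJ)/def2-SVP as the reference, B3LYP-D3(BJ)/6-31G(d)//B3LYP-D3(BJ)/def2-SVP gives a barrier, counted from the separated molecules, that is 2.1 kcal/mol lower, in electronic energy in the gas phase. The remaining level differs in functional and basis set alike. With B3LYP-D3(BJ)/def2-SVP as the reference, ωB97M-V/def2-TZVP//B3LYP-D3(BJ)/def2-SVP gives a barrier, counted from the separated molecules, that is 6.9 kcal/mol higher, in electronic energy in the gas phase. Now the barriers themselves, the geometry's own level leading and the other two in the order just taken. The barrier in electronic energy above the separated molecules in the gas phase, always with the saddle point and the minima on both sides as optimised at B3LYP-D3(BJ)/def2-SVP, comes to 7.0 kcal/mol at B3LYP-D3(BJ)/def2-SVP, 4.9 kcal/mol at B3LYP-D3(BJ)/6-31G(d) and 13.9 kcal/mol at ωB97M-V/def2-TZVP.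

The same three levels can be asked about the energy between the two sides of the step. For the step as drawn, the optimised structures carry a reaction energy of -40.8 kcal/mol at B3LYP-D3(BJ)/def2-SVP in the gas phase, in electronic energy, between the separate, relaxed molecules of the two sides. The level with the other basis set brings a reaction energy of -44.5 kcal/mol at B3LYP-D3(BJ)/6-31G(d)//B3LYP-D3(BJ)/def2-SVP in the gas phase, in electronic energy, between the separate, relaxed molecules of the two sides. The remaining level brings a reaction energy of -47.9 kcal/mol at ωB97M-V/def2-TZVP//B3LYP-D3(BJ)/def2-SVP in the gas phase, in electronic energy, between the separate, relaxed molecules of the two sides.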